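Which bonds have to be made and broken in `C[SiH:8](C)[O:7]/[C:6](C(F)(F)F)=[CH:4]\[C:5](C1CC1)=[O:9]>>C[SiH:8](C)[O:9]/[C:5](C1CC1)=[CH:4]\[C:6](C(F)(F)F)=[O:7]`, and how high is the barrier of this step?

O9-Si8 has to be made and O7-Si8 has to be broken. As drawn, from left to right, this step is a 1,5-shift of a silyl group between the two oxygens of a silyl enol ether of a 1,3-dicarbonyl compound.

Start at the silicon of the reactant, `C[SiH:8](C)[O:7]/[C:6](=[CH:4]\[C:5](=[O:9])C1CC1)C(F)(F)F`. Si8 carries two methyl groups and one hydrogen, and its remaining bond runs to O7. O7 stands on C6, which also bears a trifluoromethyl group and is joined to C4 by a double bond. C4 carries one hydrogen and is joined by a single bond to C5. C5 bears a cyclopropyl group, a ring of three carbon atoms, and is joined to O9 by a double bond. The reacting atoms therefore form a chain of five, running O7, C6, C4, C5, O9, with Si8 attached at the O7 end and O9 bonded to C5 alone.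

Now take the product, `C[SiH:8](C)[O:9]/[C:5](=[CH:4]\[C:6](=[O:7])C(F)(F)F)C1CC1`. Si8 stands on O9, with its two methyl groups and its hydrogen still in place. C5-C4 rises to a double bond and C6-O7 rises to a double bond, while O9-C5 drops to a single bond and C4-C6 drops to a single bond. C5 now bears the silylated oxygen beside its cyclopropyl group, and C6 bears a carbonyl oxygen beside its trifluoromethyl group. C4 stays between them with its hydrogen.

On geometries from B3LYP-D3(BJ)/def2-SVP throughout: electronic energies in the gas phase, with barriers from the reactant at its lowest located minimum. At B3LYP/def2-SVP this step's barrier is 8.5 kcal/mol, at B3LYP-D3(BJ)/def2-SVP 8.7 kcal/mol: a move by +0.2 kcal/mol. Eight of ten of the 96 steps of its class computed alike show a move between -0.8 kcal/mol and +0.4 kcal/mol, with a median of -0.3 kcal/mol: this step lies inside that span. Between B3LYP/def2-SVP and B3LYP-D3(BJ)/def2-SVP the class's median move is small, -0.3 kcal/mol: on a next step of this class computed alike it is the allowance that counts: 0.7 kcal/mol around the barrier at B3LYP/def2-SVP with the median added, as in eight of ten or more of these steps. For this step too the sum came within the allowance: 8.2 kcal/mol, 0.5 kcal/mol from its barrier at B3LYP-D3(BJ)/def2-SVP; with nothing added the two barriers lie 0.2 kcal/mol apart; this step is itself among the 96 steps counted.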